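Notes to self on this one, starting from the drawing. The reactant is `[H]/[C-:9]=C(\C)[N+:3]([C:5](=C)C)=[CH2:1]`. N3 carries the formal positive charge and has three carbon neighbours. One is the methylene carbon C1, drawn with a double bond to N3. One is C5, the inner carbon of an isopropenyl group, bearing a methyl group and a terminal methylene of its own. The third is the methyl-bearing carbon of a vinyl unit whose other end is C9. C9 carries one hydrogen and the formal negative charge. Two atoms stand between C9 and C5: the methyl-bearing vinyl carbon and N3.

The product is `C=[C:5](C)/[CH:9]=C(/C)[N:3]=[CH2:1]`. Here C5 has left the nitrogen and sits on C9, taking its methyl and methylene groups along. Both formal charges are gone. N3 keeps C1 and the methyl-bearing carbon as its neighbours. Reading the two drawings side by side, C5-C9 forms and C5-N3 breaks. The whole thing is the isopropenyl group moving from N3 across to C9.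

Questions to carry along the path. Where does the transition state lie in the stretch where the bonds change? How high is it? Do the new carbon-carbon bond and the old carbon-nitrogen bond change together, or one after the other? And is there any stop along the way?

Two conventions to fix at this point: bond orders are Wiberg bond orders in the IAO basis, and what follows is electronic energy at B3LYP-D3(BJ)/def2-SVP in the gas phase wherever nothing else is named, with each barrier counted from the minimum at the reactant end of the path.

On the number of stops, the path has a single stage. As for the location of the top, the transition state lies at 21% of the stretch of the path in which the bonds change. The thing to look at there is C5 and its distances to C9 and N3. In the computed path, 21% into the stretch of the path in which the bonds change, the electronic energy at B3LYP-D3(BJ)/def2-SVP in the gas phase stands at 11.1 kcal/mol above the minimum at the reactant end of the path; C5-C9 is 1.97 Å long (bond order 0.49), C5-N3 is 1.55 Å long (0.80).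

For the height itself, the geometry level yields a barrier in electronic energy above the minimum at the reactant end of the path at B3LYP-D3(BJ)/def2-SVP in the gas phase that comes to 11.1 kcal/mol. The single-point check on the same geometries returns a barrier in electronic energy above the minimum at the reactant end of the path at ωB97M-V/def2-TZVP//B3LYP-D3(BJ)/def2-SVP in the gas phase that comes to 12.6 kcal/mol.

Next I want to see C5 beyond the top, and check again how it is held on each of its two sides. At that point, 49% into the stretch of the path in which the bonds change, the electronic energy at B3LYP-D3(BJ)/def2-SVP in the gas phase stands at 17.8 kcal/mol below the minimum at the reactant end of the path; C5-C9 is 1.56 Å long (bond order 0.96), C5-N3 is 1.89 Å long (0.27).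

For completeness, the product end, where the thing to check is whether N3 still has any hold on C5: 99% into that stretch the energy stands at -60.6 kcal/mol; C5-C9 is 1.50 Å long (bond order 1.01), C5-N3 is 2.60 Å long (0.01).

That leaves the sequence question, and each bond has its own midway mark. For the new bond, C5-C9 is half changed at 23% of the stretch of the path in which the bonds change. For the old one, C5-N3 is half changed at 41% of that stretch. The overall call from the calculation: along the path C5-C9 changes before C5-N3.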